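Notes for later. Start at the reactant end of the path, with every bond still as drawn: `CC[CH:8]=[N+:3]=[N-:6].C[C:5]#[C:1]c1ccoc1>>CC[C@H:8]1[N:3]=[N:6][C:5](C)=[C:1]1c1ccoc1`. As drawn, from left to right, this step is a 1,3-dipolar cycloaddition of a diazo compound to an alkyne.

The left partner is `CC[CH:8]=[N+:3]=[N-:6]`. C8 carries an ethyl group and one hydrogen and is double-bonded to N3. N3 is the central nitrogen, with the formal plus charge, and N6 is the terminal nitrogen, with the formal minus charge. That makes a chain of three atoms, with a carbon at one end and a nitrogen at the other. The right partner is `C[C:5]#[C:1]c1ccoc1`. C5 carries a methyl group, C1 carries the furan ring through one of its ring carbons, and C1-C5 is a triple bond.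

Now the right side of the arrow, `CC[C@H:8]1[N:3]=[N:6][C:5](C)=[C:1]1c1ccoc1`. Follow the ring round: C8, N3, N6, C5, C1, and back to C8. That is a ring of five atoms. The ethyl group stays on C8, the methyl group on C5 and the furan ring on C1. Two bonds form: C8-C1 and N6-C5. The carbon end of the chain meets C1 and the nitrogen end meets C5, so the carbon with the methyl group ends up bonded to nitrogen and the carbon with the furan ring ends up bonded to carbon. C8 has four different neighbours on the right: the ethyl group, its hydrogen, N3 and C1. C8-N3 is double on the left and single on the right. C1-C5 is triple on the left and double on the right. N3-N6 is drawn double on both sides, and the formal charges on N3 and N6 are absent on the right.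

Conventions for the numbers from here on. Here the level is B3LYP-D3(BJ)/def2-SVP in the gas phase, energies are told in electronic energy and a barrier is measured from the complex of the two partners, save where something else is named. The bond orders are of Wiberg's kind, in the IAO basis. Along the path the bonds change in one stage.

The pairs to watch along the stretch are C8 with C1 and N6 with C5. Once 25% of the stretch of the path in which the bonds change lies behind, the electronic energy at B3LYP-D3(BJ)/def2-SVP in the gas phase has come to 18.2 kcal/mol above the complex of the two partners; C8-C1 measures 2.36 Å (bond order 0.21), N6-C5 measures 2.35 Å (0.20).

Where does the transition state lie? 31% of the stretch of the path in which the bonds change lies before the transition state.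

How high is that transition state? The calculation gives an 18.7 kcal/mol barrier above the complex of the two partners, in electronic energy at B3LYP-D3(BJ)/def2-SVP in the gas phase. Right beside it stands a 20.3 kcal/mol barrier above the complex of the two partners, in electronic energy at ωB97M-V/def2-TZVP//B3LYP-D3(BJ)/def2-SVP in the gas phase.

How far have the two forming bonds come at that transition state? The two forming bonds have made 26% of their change in bond order at the transition state, on average: by that measure (under 40% early, over 60% late) it is early; where it lies on the way, in per cent of the stretch, is another measure.

Back to C8-C1 and N6-C5, at the other end of the stretch. Once 98% of the stretch of the path in which the bonds change lies behind, the electronic energy at B3LYP-D3(BJ)/def2-SVP in the gas phase has come to 36.3 kcal/mol below the complex of the two partners; C8-C1 measures 1.55 Å (bond order 0.97), N6-C5 measures 1.53 Å (1.01). The point at 98% of that stretch is not the path's end: its energy stands 13.9 kcal/mol above the minimum at the product end of the path. The step comes with a -50.2 kcal/mol reaction energy between the minima at the two ends of the path, in electronic energy at B3LYP-D3(BJ)/def2-SVP in the gas phase.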